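A: Take the hydroxy member, `C[C:5](C)([CH:1]=O)[CH:9](O)[CH3:4]`, and the hydrogen member, `C[C:5](C)([CH:1]=O)[CH2:9][CH3:4]`. In both, C5 is a quaternary carbon that bears two methyl groups, the aldehyde carbon C1 and C9. C9 in turn bears the methyl carbon C4.

B: And the one change?

A: It stands on C9 itself, an atom that gives up a bond. One member has a hydroxy group there and the other a hydrogen. Between reactant and products C5-C1 breaks, C9-C4 breaks and C4-C1 forms. The products drawn are `CC=O` in both cases, beside `CC(C)=CO` or `C=C(C)C`. The reacting atoms form a ring of four atoms at the saddle point.

B: What would one expect from the structures alone?

A: The forecaster reasoned that C4 would carry its bonding pair over to the carbonyl carbon C1. It reasoned that C9 would take on cation-like character while its double bond to C5 was only partly made. The forecaster thought a plain methylene carbon would have nothing to support that deficiency. The oxygen lone pair should donate into C9, and the enol character of the product should show at the saddle point. In the reactant the hydroxy group was thought to be a spectator. The forecaster expected the hydroxy member to have the lower barrier by a clear margin.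

B: Conventions before any energy, please.

A: Throughout, energies are given in electronic energy at B3LYP-D3/TZVP in the gas phase, unless something else is named, and a barrier is counted from the reactant as the data set optimised it on its own. The energies are the RGD1 data set's own, at B3LYP-D3/TZVP; the set assigned each saddle point to its reaction with a trained classifier and reports no path followed from any of them at a DFT level; bond orders and charges are ours, at B3LYP-D3(BJ)/def2-SVP on the data set's geometries.

B: On which barrier lies where?

A: The blind forecast that the hydroxy member would have the lower barrier holds: the barrier in electronic energy at B3LYP-D3/TZVP in the gas phase (above the reactant as the data set optimised it on its own) for the hydroxy member, 77.5 kcal/mol, is lower than that for the hydrogen member, 88.1 kcal/mol.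

B: The size of the gap between them?

A: The computed difference is this: the barrier in electronic energy at B3LYP-D3/TZVP in the gas phase (above the reactant as the data set optimised it on its own) of the hydroxy member lies 10.6 kcal/mol below that of the hydrogen member. The blind forecast of 7.0 kcal/mol for the gap by which the hydroxy member would lie below the other, both barriers taken in electronic energy at B3LYP-D3/TZVP in the gas phase (above the reactant as the data set optimised it on its own), came out 3.6 kcal/mol too small.

B: Where do the two steps come out in energy?

A: In the calculation the reaction energy in electronic energy at B3LYP-D3/TZVP in the gas phase (between the molecules of the two sides, each as the data set optimised it on its own) for the hydrogen member, 18.5 kcal/mol, and that for the hydroxy member, 17.9 kcal/mol, are about the same.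

B: Then to the saddle points. The group stands on C9. I ask about C9-C4.

A: The optimised structures say that C9-C4 at the transition state of the hydroxy member, 2.32 Å, is longer than that bond at the transition state of the hydrogen member, 2.28 Å. For the forming bond, C4-C1 at the transition state of the hydrogen member, 1.95 Å, is longer than that bond at the transition state of the hydroxy member, 1.91 Å.

B: How far has each bond changed?

A: A definition: by bond order is meant the Wiberg bond order in the IAO basis, at B3LYP-D3(BJ)/def2-SVP on the data set's geometries. In one member at the transition state of the hydroxy member, C9-C4 is further along than C5-C1, and at the transition state of the hydroxy member, C5-C1 is less advanced than C4-C1. In the other, at the transition state of the hydrogen member, C9-C4 is further along than C5-C1, and C9-C4 is further along than C4-C1 at the transition state of the hydrogen member.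

B: On the whole, and how evenly?

A: As to position, the transition state is central in both members, and the mean share of their change in bond order that the three forming and breaking bonds have made at the transition state of the hydrogen member, 53%, and that at the transition state of the hydroxy member, 50%, are about the same. As to evenness, the synchronicity at the transition state of the hydrogen member, 0.82, is larger than that at the transition state of the hydroxy member, 0.70.

B: That leaves the bond to the aldehyde carbon.

A: There C5-C1 at the transition state of the hydroxy member, 1.63 Å, is shorter than that bond at the transition state of the hydrogen member, 1.73 Å.

B: Does that distance go along with the barrier here?

A: In this pair the lower barrier in electronic energy at B3LYP-D3/TZVP in the gas phase goes with the shorter C5-C1 distance at the transition state.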